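`C[N+:6](C)([O-:3])[CH2:7][C:5]#[C:2]c1ccc(C#N)cc1>>C[N:6](C)[O:3][C:2](c1ccc(C#N)cc1)=[C:5]=[CH2:7]`

`C[N+:6](C)([O-:3])[CH2:7][C:5]#[C:2]C1CCCC1>>C[N:6](C)[O:3][C:2](C1CCCC1)=[C:5]=[CH2:7]`

Taken from left to right as drawn, each of the two reactions is a [2,3] shift of propargylamine N-oxides to O-allenyl hydroxylamines.

The single change between the two structures is the group on C2: the 4-cyanophenyl member carries a 4-cyanophenyl group there, the cyclopentyl member a cyclopentyl group. On the left-hand side of each reaction stands a molecule with two formal charges: N6 is positive and bears two methyl groups, O3 is negative and bonded to N6, and N6 is also bonded to the methylene carbon C7. C7 is joined to C5, and a triple bond links C5 to C2. On the right-hand side stands an uncharged molecule in which O3 links N6 to C2, and C2, C5 and C7 form an allene with C7 as its methylene end. In both members the right-hand side has the new bond C2-O3, and C7-N6 is gone. C5-C7 rises to a double bond. C2-C5 is a triple bond on the left-hand side and a double bond on the right-hand side. The changed group sits directly on C2, an atom whose bonds change, on both sides of each reaction. The 4-cyanophenyl group is a benzene ring with a cyano group opposite its point of attachment. The ring carbon bonded to C2 lies next to an atom whose bonds change, and the cyano group lies across the ring from that carbon. The cyclopentyl group is a saturated ring of five carbon atoms, attached through one of them.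

Gas phase and electronic energy are common to the four reaction energies; the four numbers rest on the structures optimised at B3LYP-D3(BJ)/def2-SVP; two reaction energies within 1.0 kcal/mol of each other are too close to call; otherwise the more negative one is named as the lower; right-hand side less left-hand side, taken between the reactant and the product, each at its lowest located minimum: that is either member's reaction energy.

For the reaction energy at B3LYP-D3(BJ)/def2-SVP the calculation returns -20.7 kcal/mol for the 4-cyanophenyl member and -19.8 kcal/mol for the cyclopentyl member, 0.9 kcal/mol from each other: no lower member is named.

The 4-cyanophenyl member's reaction energy at ωB97M-V/def2-TZVP amounts to -14.9 kcal/mol, the cyclopentyl member's to -13.4 kcal/mol: the 4-cyanophenyl member is lower in reaction energy by 1.5 kcal/mol.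

Run the cyclopentyl member's reaction forwards and the 4-cyanophenyl member's backwards, on paper: the energy of that exchange is the cyclopentyl member's reaction energy less the 4-cyanophenyl member's.

Between B3LYP-D3(BJ)/def2-SVP and ωB97M-V/def2-TZVP the shifts in reaction energy are +5.8 kcal/mol for the 4-cyanophenyl member, +6.4 kcal/mol for the cyclopentyl member: the difference goes from +0.9 kcal/mol to +1.5 kcal/mol, a change of 0.6 kcal/mol.

For 46 counted pairs from 36 reactions of the class, signs aside, the median is 6.6 kcal/mol for a reaction energy's shift and 0.3 kcal/mol for a difference's change, and 1.1 kcal/mol bounds the change in eight pairs out of ten; for the 25 pairs that can be ranked at B3LYP-D3(BJ)/def2-SVP, the ranking at ωB97M-V/def2-TZVP is the same in 20, reversed in none and too close to call in 5; the pairs counted for the class include this pair.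

For one more pair from the class, the difference at B3LYP-D3(BJ)/def2-SVP serves as the estimate at ωB97M-V/def2-TZVP, to within 1.1 kcal/mol eight times out of ten; of the 25 ranked pairs the ranking survives in 20; for a single reaction energy the median shift is 6.6 kcal/mol: at least twice a difference's 0.3 kcal/mol; the accuracy of either level is not what these counts test.

This pair: a change of 0.6 kcal/mol in the difference, within the 1.1 kcal/mol that covers eight pairs in ten; at B3LYP-D3(BJ)/def2-SVP no lower member can be named, while at ωB97M-V/def2-TZVP the 4-cyanophenyl member lies lower.

How often such an estimate holds was counted on some computed cases of the class; for further cases it may hold less often.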